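Consider the step `[Au+:4]<-1(<-[P:2](C(C)(C)C)(c2c(-c3ccccc3)cccc2)C(C)(C)C)<-[C:3](#[C:5]1C)c1cc(NC(C2(C(Nc3ccc(cc3)F)=O)CC2)=O)cc(F)c1[NH2:1]>>[Au:4]([C:3]1c2cc(NC(=O)C3(CC3)C(Nc3ccc(cc3)F)=O)cc(c2[NH2+:1][C:5]=1C)F)<-[P:2](C(C)(C)C)(c1ccccc1-c1ccccc1)C(C)(C)C`. Start at the far end, where a fluorophenyl ring sits on an amide nitrogen. That amide leads to a cyclopropane ring, and the same ring carbon holds a further amide, whose nitrogen sits on a central benzene ring. This ring also bears a fluorine, the amine N1 between that fluorine's carbon and the alkyne's carbon, and the alkyne C3-C5, with a methyl group on C5. Both alkyne carbons hold Au4 side-on. At the start Au4 carries a biphenylyl di-tert-butylphosphine. What happens here is the attack of an ortho heteroatom on an aryl alkyne bound to gold. As the drawing has it, C5-N1 forms while Au4-C5 breaks. After the step, N1, C5 and C3 lie in a new ring fused to the benzene ring, Au4 sits on C3, and N1 carries a positive charge and both its hydrogens. Behind both geometries and energies stands a neural network potential named OrbMol v2. The whole carries a single positive charge, with no counterion.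

The forecaster saw the structures, the type of step, the method and a remark on the start, and no number. The forecaster took the phosphine at P2 for a strong donor whose tert-butyl groups and biaryl wall shielded the metal, keeping Au4 firmly two-coordinate and leaving the cation somewhat less electrophilic than a smaller ligand would, while its bulk, sitting away from the path of N1, did little to the barrier. It judged the alkyne already slipped, with the aryl-bearing C3 holding the metal as the new sigma bond grew and the methyl-bearing C5 taking on positive character, which favoured attack at C5. N1 looked like a weak nucleophile, its lone pair shared with the ring and its electron density drawn off by the neighbouring fluorine, and the amide substituent seemed to matter little. It reasoned that closing the ring also demanded a bent alkyne and a strained approach of N1, with the metal moving to the opposite side. With no base or shuttle to remove a proton, the forecaster pictured a charged ammonium-type ring without aromatic relief from nitrogen, and thus a step mildly downhill or roughly neutral, with a moderately late saddle. It settled on a moderate barrier, a new bond well formed yet still long, and Au4 slid largely onto C3.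

Only this one step of the cycle was computed. How far has the new bond come? At the saddle point C5-N1 is 2.28 Å, after the step 1.53 Å. For C5-N1 at the transition state the guess stood at 2.02 Å, 0.26 Å too short. And the metal? Au4-C5 passes from 2.30 Å through 2.83 Å in the transition structure to 3.11 Å. The guess for Au4-C5 at the saddle, 2.75 Å, came out 0.08 Å too short. At the saddle point Au4-C3 reads 2.11 Å; it is 2.28 Å before the step and 2.06 Å after the step. C3-C5 is 1.23 Å before the step, 1.26 Å in the transition state and 1.33 Å after the step. At the transition state the angle Au4-C3-C5 comes to 112°; it is 75° before the step and 131° after the step. The angle P2-Au4-C3 is 172° at the saddle and 173° after the step.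

OrbMol v2 was fitted to ωB97M-V/def2-TZVPD; a small network trained at that level on like steps corrected its electronic energies. Zero-point energy is left out of the electronic energies. The scale is gas-phase electronic energy, from the first minimum, unless noted. The step demands a climb of 15.7 kcal/mol in electronic energy to the saddle point. A single starting conformer stands behind the barrier. The guess of 13.5 kcal/mol for the barrier in electronic energy was 2.2 kcal/mol too low. End minus start comes to -0.1 kcal/mol in electronic energy, and the two count as level. The thermal terms were taken from the potential without the correction. With them the step carries a free energy barrier of 16.1 kcal/mol at 298 K and one atmosphere (low modes treated after Grimme). The free energy of the step at 298 K comes to 3.9 kcal/mol.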